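In `C[Si](C)(C)[C@H:4]1[CH:1]=[C:8](C(F)(F)F)[O:9]1>>C[Si](C)(C)/[CH:4]=[CH:1]/[C:8](C(F)(F)F)=[O:9]` the one bond that has to be broken is O9-C4, and this opens the ring; no connection between atoms that were apart has to be made. The reactant is a four-membered ring of three carbon atoms and one oxygen atom, and it holds a carbon-carbon double bond inside the ring. C4 is the saturated ring carbon and the stereocentre of the molecule; it bears a trimethylsilyl group and one hydrogen. Its ring neighbour C1 is an alkene carbon with one hydrogen. C8, the second alkene carbon, bears a trifluoromethyl group and stands next to the ring oxygen O9, which is joined to C4 as well. With the ring open, C1-C4 rises to a double bond, (E) as drawn, and C8-C1 drops to a single bond. O9-C8 rises to a double bond, the carbonyl group of the product, an open-chain ketone in which C4 is an alkene carbon and no stereocentre remains.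

We have computed 54 reactions of this reaction's class ourselves and counted them into a card (the numbers of one class's reactions, counted together); as drawn, each of them is a four-electron ring opening of a 2H-oxete; all of them start from a 2H-oxete with a group at position 2, the saturated carbon, a 3-methyl or 4-methyl-2H-oxete with a group at position 2, a 2-methyl-2H-oxete with a group at position 3 or 4, or a 2H-oxete with a trifluoromethyl group at position 4 and a group at position 2; the card takes, of each reaction, the path that forms the new stereogenic double bond in the (E) form. The setting: electronic energy, ωB97M-V/def2-TZVP//B3LYP-D3(BJ)/def2-SVP, the gas phase; a barrier is measured from the minimum at the reactant end of the path. The card's barriers: median 21.2 kcal/mol; eight in ten from 15.2 kcal/mol to 27.5 kcal/mol. The card's test on itself: each member is left out in turn and given the median of the others; the mean absolute error is 3.9 kcal/mol, and 31% of the estimates lie within two kcal/mol. Left out in its turn, this reaction is given 21.1 kcal/mol. Computed, this reaction's barrier comes to 28.3 kcal/mol. This barrier lies over the upper end of the span in which eight of ten of the card's barriers lie. The estimate missed by 7.2 kcal/mol, too low; that is larger than the card's mean error of 3.9 kcal/mol. At the saddle point, the card has O9-C4 between 1.96 Å and 2.01 Å in eight of ten reactions and estimates 1.98 Å; calculated: 2.02 Å.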